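`CO[C:3]1=[CH:5][O:8][C:1]1(C)C>>CO[C:3]([CH:5]=[O:8])=[C:1](C)C`

`COC(=O)c1ccc([C:3]2=[CH:5][O:8][C:1]2(C)C)cc1>>COC(=O)c1ccc([C:3]([CH:5]=[O:8])=[C:1](C)C)cc1`

The two reactions shown share their class: either one, taken from left to right as drawn, is a four-electron ring opening of a 2H-oxete.

The methoxy member and the 4-(methoxycarbonyl)phenyl member share their ring: the left-hand side of each holds a four-membered ring of one oxygen and three carbons. In this ring O8 is bonded to C1 and to C5, C1 carries two methyl groups and is bonded to C3, and C3 is joined by a double bond to C5, which bears one hydrogen. The right-hand side of each holds an open chain, an aldehyde whose carbonyl carbon is C5, with C3 attached to that carbon and joined to C1 by a double bond. For both members the same changes stand between the two sides. O8-C1 breaks, and the ring is gone. O8-C5 rises to a double bond. C3-C1 rises to a double bond. C5-C3 drops to a single bond. The one group that is changed stands on C3, an atom whose bonds change, on the left-hand side as on the right-hand side. In the methoxy member C3 bears a methoxy group through its oxygen. In the 4-(methoxycarbonyl)phenyl member C3 bears a benzene ring through one ring carbon, and the ester group stands para to that carbon, further off from C3 and the other atoms whose bonds change.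

Which member has the lower, that is the more negative, reaction energy is said only for differences above 1.0 kcal/mol; right-hand side less left-hand side, taken between the reactant and the product, each at its lowest located minimum: that is either member's reaction energy; at neither level is a structure relaxed again: reactants and products stand as optimised at B3LYP-D3(BJ)/def2-SVP; neither the kind of energy nor the medium changes: each number is an electronic reaction energy in the gas phase. The methoxy member's reaction energy at M06-2X/def2-TZVP amounts to -21.3 kcal/mol, the 4-(methoxycarbonyl)phenyl member's to -15.8 kcal/mol; the difference comes to 5.5 kcal/mol, and the lower value belongs to the methoxy member. At ωB97M-V/def2-TZVP, -21.1 kcal/mol is computed as the reaction energy of the methoxy member, -16.0 kcal/mol as that of the 4-(methoxycarbonyl)phenyl member; the methoxy member's reaction energy is the lower of the two, by 5.1 kcal/mol. Subtracting the methoxy member's reaction energy from the 4-(methoxycarbonyl)phenyl member's gives the energy of a formal exchange: the 4-(methoxycarbonyl)phenyl member's reaction forwards, the methoxy member's backwards. On going from M06-2X/def2-TZVP to ωB97M-V/def2-TZVP the reaction energy of the methoxy member shifts by +0.2 kcal/mol, the one of the 4-(methoxycarbonyl)phenyl member by -0.2 kcal/mol; the difference was +5.5 kcal/mol and becomes +5.1 kcal/mol: a change of 0.4 kcal/mol. Within the class (368 counted pairs from 264 reactions), the median shift of a reaction energy is 0.3 kcal/mol in size, the median change of a difference 0.4 kcal/mol; eight in ten differences change by 0.8 kcal/mol or less; a lower member can be named at M06-2X/def2-TZVP in 296 pairs: at ωB97M-V/def2-TZVP the same member is lower in 280, the other in none, and the call is too close in 16; this pair is part of that count. Looking ahead to the next pair of this class, take the difference as it stands at M06-2X/def2-TZVP and use that value at ωB97M-V/def2-TZVP: eight pairs out of ten stay within 0.8 kcal/mol; in 280 of the 296 ranked pairs the lower member stays the same; for a single reaction energy the median shift, 0.3 kcal/mol, is not above the 0.4 kcal/mol by which a difference changes; what is measured is the change of level, not the error of either level. The rule, applied to this pair, misses by 0.4 kcal/mol, within the 0.8 kcal/mol allowed; at M06-2X/def2-TZVP as at ωB97M-V/def2-TZVP, the lower reaction energy belongs to the methoxy member.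

How often such an estimate holds was counted on some computed cases of the class; for further cases it may hold less often.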